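How high is the barrier for this step, and how long is the new bond at the transition state?

Let us begin with what the forecaster could see, and what not. It saw the structures and the bond that changes, but it could see no energy and no distance from the calculation. Here is the reaction as drawn: `O(c1cc(OC)[c:5]([cH:3][c:9]1-c1[nH]c2ccc(/C=C3\SC(=O)N(C3=O)CC(=O)N3CCCCC3)cc2n1)OC)C.[CH3:7]>>O=C(CN1C(=O)/C(=C/c2ccc3[nH]c(nc3c2)[C:9]2C(=CC(=[C:5](OC)[C@@H:3]2[CH3:7])OC)OC)SC1=O)N1CCCCC1`

The change drawn is an addition of a small carbon radical to a carbon of a six-membered aromatic ring.

Read the drawing slowly. The ring carries three methoxy groups and a benzimidazole. C3 bears a hydrogen and sits between C9, which bears the benzimidazole, and C5, which bears a methoxy group. C7 is the carbon of the methyl radical. The new bond C3-C7 forms, and in the product C9-C3 and C3-C5 drop to single bonds. As drawn, the product has its unpaired electron on C9.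

Now the forecaster's reasoning. The forecaster expected the barrier to come mainly from disrupting the ring. The forecaster judged the methyl radical to be nearly neutral and unselective. Polar help from the methoxy groups should be small. The forecaster thought that the neighbours of C3 would add only slight hindrance. Spin on C9 should spread into the benzimidazole ring, and that should lower the barrier somewhat compared with addition to plain benzene. The forecaster expected the flanking substituents and the electron-rich ring to offset part of that gain. The forecaster reasoned that an exothermic step should have an early transition state with a long forming bond.

Now to the calculation. For what comes now, the scale is gas-phase electronic energy, from the separated molecules. The source of both geometries and energies is OrbMol v2, which is a neural network potential.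

The climb to the transition state comes out as a barrier of 7.7 kcal/mol. The blind guess of 7.5 kcal/mol for the barrier lies 0.2 kcal/mol under the calculated value. For the step as a whole, the calculation shows a -16.7 kcal/mol reaction energy, between the separated, relaxed molecules of both sides. The path began from a single starting conformer.

Let us look at the geometry around C3. The aromatic ring offers C9-C3 at 1.40 Å at the start of the path and C3-C5 at 1.37 Å at the start of the path. Next come C9-C3 at 1.43 Å in the transition state and C3-C5 at 1.40 Å at the saddle point. The ring bonds then stand with C9-C3 measuring 1.50 Å at the path's end and C3-C5 at 1.49 Å at the path's end.

That leaves the bond the question asked about. The optimised structures give C3-C7 at 1.55 Å at the path's product end. The other computed distance is C3-C7 at 2.18 Å at the transition state. The forecast of 2.30 Å for C3-C7 is 0.12 Å longer than the calculated value. The potential stands in for ωB97M-V/def2-TZVPD. To match DFT on like steps, the energy of the separated reactants was raised by four tenths of a kcal/mol.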